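The two molecules are `Cl[C:2]1=[CH:5][CH:4]=[CH:1]C1` and `O=C[C:9](Cl)=[CH2:7]`. In the ring compound, a five-membered carbocycle, C2 carries a chlorine atom and is joined to the ring's methylene carbon; C5, C4 and C1 each carry one hydrogen, and C1 is bonded to the same methylene carbon from the other side. In the open-chain compound, C9 carries a chlorine atom and the aldehyde group, while C7 is a plain methylene end.

What has to change to reach `O=C[C@:9]1(Cl)[C@:2]2(Cl)C[C@@H:1]([CH:4]=[CH:5]2)[CH2:7]1`? C2-C9 forms and C1-C7 forms. C2-C5 drops to a single bond, C4-C1 drops to a single bond, and C9-C7 drops to a single bond. C5-C4 rises to a double bond. In the product the two chlorine-bearing carbons, C2 and C9, are neighbours, and the old methylene carbon of the ring bridges C2 and C1.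

What does the saddle point look like? The reacting atoms form a ring of six atoms there, the arrangement is exo, and the four carbons C2, C5, C4 and C1 are s-cis. This saddle point and the minima on both sides were optimised at B3LYP-D3(BJ)/def2-SVP in the gas phase; every other level enters as a single point on those geometries.

How high is the barrier, and how does the number depend on the level named beside it? A convention comes before any energy: unless something else is named, an energy here is an electronic energy at B3LYP-D3(BJ)/def2-SVP in the gas phase, and a barrier is counted from the separated molecules.

What does a change of basis set alone do, with the geometries kept? According to the single points, in electronic energy in the gas phase, the change from B3LYP-D3(BJ)/def2-SVP to B3LYP-D3(BJ)/def2-TZVP//B3LYP-D3(BJ)/def2-SVP raises the barrier, counted from the separated molecules, by 4.1 kcal/mol.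

What of the second level, which differs in both parts of its name? Here, in electronic energy in the gas phase, the change from B3LYP-D3(BJ)/def2-SVP to M06-2X/6-311+G(d,p)//B3LYP-D3(BJ)/def2-SVP raises the barrier, counted from the separated molecules, by 4.4 kcal/mol.

And the remaining level? For it, in electronic energy in the gas phase, the change from B3LYP-D3(BJ)/def2-SVP to PBE0-D3(BJ)/def2-TZVP//B3LYP-D3(BJ)/def2-SVP raises the barrier, counted from the separated molecules, by 1.2 kcal/mol.

Which barriers stand behind these shifts? In the same order of levels, the barrier in electronic energy above the separated molecules in the gas phase, always with the saddle point and the minima on both sides as optimised at B3LYP-D3(BJ)/def2-SVP, comes to 3.0 kcal/mol at B3LYP-D3(BJ)/def2-SVP, 7.1 kcal/mol at B3LYP-D3(BJ)/def2-TZVP, 7.4 kcal/mol at M06-2X/6-311+G(d,p) and 4.3 kcal/mol at PBE0-D3(BJ)/def2-TZVP.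

What about the energy of the whole step, from the two separate molecules to the bicyclic product? At the geometry's own level the calculation finds a reaction energy in electronic energy between the separate, relaxed molecules of the two sides at B3LYP-D3(BJ)/def2-SVP in the gas phase that comes to -29.1 kcal/mol. Next in the order comes a reaction energy in electronic energy between the separate, relaxed molecules of the two sides at B3LYP-D3(BJ)/def2-TZVP//B3LYP-D3(BJ)/def2-SVP in the gas phase that comes to -21.4 kcal/mol. The third entry is a reaction energy in electronic energy between the separate, relaxed molecules of the two sides at M06-2X/6-311+G(d,p)//B3LYP-D3(BJ)/def2-SVP in the gas phase that comes to -32.5 kcal/mol. The series closes with a reaction energy in electronic energy between the separate, relaxed molecules of the two sides at PBE0-D3(BJ)/def2-TZVP//B3LYP-D3(BJ)/def2-SVP in the gas phase that comes to -31.9 kcal/mol.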